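The question is how high the barrier is for the loss of carbon dioxide from `C[Si](C)(C)[C:9]1=[CH:1][CH2:8][C:7](=O)[O:4][CH2:6]1`, and how far that number differs from one level of theory to the next.

The reactant as drawn is a six-membered ring that holds an ester group. C7 carries the carbonyl oxygen and is bonded to the ring oxygen O4, and O4 is bonded to the methylene carbon C6. On the other side of C7 stands a second methylene carbon, C8. The trimethylsilyl group sits on C9, which is bonded to C6 and doubly bonded to C1. Comparing the two sides of the reaction, C7 and O4 leave as carbon dioxide, while the chain C6, C9, C1, C8 remains as the diene `[CH2:8]=[CH:1][C:9](=[CH2:6])[Si](C)(C)C`, with the silyl group still on C9. C8-C7 breaks and C6-O4 breaks. C8-C1 rises to a double bond, C9-C6 rises to a double bond, O4-C7 rises to a double bond, and C1-C9 drops to a single bond.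

The saddle point and the minima on both sides were optimised at B3LYP-D3(BJ)/def2-SVP in the gas phase, and every other level here is a single point on those geometries. How high is the barrier at the level of the optimisation, what is the reaction energy there, and what does each other level give?

Barriers are counted from the reactant at its lowest located minimum; unless something else is named they are given in electronic energy, in the gas phase, at B3LYP-D3(BJ)/def2-SVP. For this ring opening the calculation gives a barrier of 40.3 kcal/mol in electronic energy above the reactant at its lowest located minimum at B3LYP-D3(BJ)/def2-SVP in the gas phase. The two sides of the reaction are separated by a reaction energy of 4.3 kcal/mol in electronic energy between the separate, relaxed molecules of the two sides at B3LYP-D3(BJ)/def2-SVP in the gas phase.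

Next comes a change of basis set alone. The step there has a barrier of 37.3 kcal/mol in electronic energy above the reactant at its lowest located minimum at B3LYP-D3(BJ)/def2-TZVP//B3LYP-D3(BJ)/def2-SVP in the gas phase. Which way does the barrier shift? Going from B3LYP-D3(BJ)/def2-SVP to B3LYP-D3(BJ)/def2-TZVP//B3LYP-D3(BJ)/def2-SVP, in electronic energy in the gas phase, lowers the barrier, counted from the reactant at its lowest located minimum, by 3.0 kcal/mol. For the overall reaction the computed value is a reaction energy of -1.6 kcal/mol in electronic energy between the separate, relaxed molecules of the two sides at B3LYP-D3(BJ)/def2-TZVP//B3LYP-D3(BJ)/def2-SVP in the gas phase.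

The remaining two levels use another functional and differ from each other in basis set. What does each give? The first of them yields a barrier of 46.1 kcal/mol in electronic energy above the reactant at its lowest located minimum at M06-2X/6-311+G(d,p)//B3LYP-D3(BJ)/def2-SVP in the gas phase. As for the shift, going from B3LYP-D3(BJ)/def2-SVP to M06-2X/6-311+G(d,p)//B3LYP-D3(BJ)/def2-SVP, in electronic energy in the gas phase, raises the barrier, counted from the reactant at its lowest located minimum, by 5.7 kcal/mol. The loss of carbon dioxide then comes with a reaction energy of 4.1 kcal/mol in electronic energy between the separate, relaxed molecules of the two sides at M06-2X/6-311+G(d,p)//B3LYP-D3(BJ)/def2-SVP in the gas phase.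

The second of them yields a barrier of 47.1 kcal/mol in electronic energy above the reactant at its lowest located minimum at M06-2X/def2-TZVP//B3LYP-D3(BJ)/def2-SVP in the gas phase. As for its shift, going from B3LYP-D3(BJ)/def2-SVP to M06-2X/def2-TZVP//B3LYP-D3(BJ)/def2-SVP, in electronic energy in the gas phase, raises the barrier, counted from the reactant at its lowest located minimum, by 6.7 kcal/mol. The step closes with a reaction energy of 3.8 kcal/mol in electronic energy between the separate, relaxed molecules of the two sides at M06-2X/def2-TZVP//B3LYP-D3(BJ)/def2-SVP in the gas phase.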